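The forecaster could see the two structures, the bonds that change, the level and the medium, and it could see no number of the calculation. The step as drawn is `Fc1c(F)c(F)c([N:5]=[N+:6]=[N-:4])c(F)c1F.C[C:2]#[C:8]C(F)F>>C[c:2]1[n:5](-c2c(F)c(F)c(F)c(F)c2F)[n:6][n:4][c:8]1C(F)F`. As drawn, from left to right, this step is a 1,3-dipolar cycloaddition of an azide to an alkyne. Partner A is `[N-:4]=[N+:6]=[N:5]c1c(F)c(F)c(F)c(F)c1F`, which bears N4, N5 and N6, and partner B is `C[C:2]#[C:8]C(F)F`, which bears C2 and C8.

The pentafluorophenyl ring stands on N5, the methyl group on C2 and the difluoromethyl group on C8. The bonds N5-C2 and N4-C8 form. The product holds a five-membered ring of three nitrogens and two carbons.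

How high should the barrier be? The forecaster reasoned that the pentafluorophenyl group would pull the frontier orbitals of the azide down in energy. It reasoned that the difluoromethyl group would do the same to the alkyne by induction. The methyl group on C2 should be only a weak donor. Two electron-poor partners should make a poor match, with a weak orbital interaction. The forecaster argued that this mismatch would push the barrier up. It expected the loss of the linear geometries of both partners to cost distortion energy as well.

Where should the two new bonds stand at the saddle point? The forecaster mistook N4 for the more nucleophilic end of the dipole, which in an azide is the substituted nitrogen, here N5. It thought that the neighbouring difluoromethyl group would make C8 the more electrophilic carbon, which is probably mistaken, as such a group usually does that to the far carbon, here C2. On the forecaster's premises, N4-C8 should then be the shorter of the two forming bonds. The forecaster expected the aryl group on N5 to lengthen N5-C2 as well.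

What should the transition state look like? Both bonds should be clearly forming there, and both should still be well beyond their final lengths. The forecaster concluded that the transition state would lie centrally along the path.

Does anything interrupt the passage from the partners to the ring? The path has a single stage. The saddle point on that path carries a single imaginary frequency of 353i cm-1.

How high is the climb to it? What follows is electronic energy at ωB97M-V/def2-TZVP on geometries from B3LYP-D3(BJ)/def2-SVP in the gas phase, with each barrier counted from the complex of the two partners, wherever nothing else is named. The step as a whole comes with a reaction energy of -67.9 kcal/mol at ωB97M-V/def2-TZVP//B3LYP-D3(BJ)/def2-SVP in the gas phase, in electronic energy, between the minima at the two ends of the path. Keeping the structures of the saddle point and of the minima on both sides as B3LYP-D3(BJ)/def2-SVP gave them, the barrier in electronic energy above the complex of the two partners in the gas phase is 20.1 kcal/mol at B3LYP-D3(BJ)/def2-SVP, 18.5 kcal/mol at B3LYP-D3(BJ)/6-31G(d), 19.5 kcal/mol at PBE0-D3(BJ)/def2-SVP, 24.6 kcal/mol at ωB97X-D/def2-TZVP and 23.2 kcal/mol at ωB97M-V/def2-TZVP. The blind forecast of 27.0 kcal/mol for the barrier in electronic energy above the complex of the two partners at ωB97M-V/def2-TZVP//B3LYP-D3(BJ)/def2-SVP in the gas phase came out 3.8 kcal/mol too high.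

What do the forming bonds measure? The product has N4-C8 at 1.36 Å at the product end of the path and N5-C2 at 1.37 Å. Back at the saddle point, the optimised structure has N4-C8 at 2.11 Å at the transition state. The forecast of 2.18 Å for N4-C8 came out 0.07 Å too long, which counts as a hit. The other new contact in that structure is N5-C2 at 2.28 Å. The forecast of 2.30 Å for N5-C2 came out 0.02 Å too long, which counts as a hit. In the motion across the saddle point, of the stretching of the two forming bonds in the imaginary mode, N5-C2 makes up 33%, and of the stretching of the two forming bonds in the imaginary mode, N4-C8 makes up 67%.

The last question needs a scale for bonds. Bond orders are Wiberg bond orders in the IAO basis and charges are IAO charges, at B3LYP-D3(BJ)/def2-SVP. How far have the forming bonds come at the saddle point? The calculation has N4-C8 with a bond order of 0.31 at the transition state and N5-C2 with a bond order of 0.23. Inside the two partners, the computed structure has N6-N4 with a bond order of 2.14 and C2-C8 with a bond order of 2.46. N5-C2 has made 18% of its change in bond order, and N4-C8 has made 24% of its change in bond order. On average the two forming bonds stand at 21% of their change in bond order. The blind forecast that the transition state would be central does not hold: the saddle point is early.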